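Notes to self, one step to keep straight: `c1c(C2(CC2)c2c3cc(Cl)ccc3[nH]c2C[OH:5])cccc1.c1[n+:6](ccc(N(C)C)c1)[C:2](=O)C.CC(C([O-:1])=O)C>>C[C:2](=O)[O:5]Cc1[nH]c2ccc(Cl)cc2c1C1(c2ccccc2)CC1.CC(C)C(=O)[OH:1].c1(cc[n:6]cc1)N(C)C`.

The forecaster reasoned that everything drawn here would be one elementary event with no stable intermediate. The forecaster was given the structures, the changing bonds, the method and the questions, and no number. The forecaster pictured O5 attacking C2, with O1 taking H5 and the neutral aminopyridine leaving. The forecaster argued that the dimethylamino group would donate strongly into the pyridinium ring. That donation should stabilize the cation and make C2 less electrophilic than in a bare acylpyridinium, but the neutral pyridine should remain a good leaving group. The forecaster reasoned that the carboxylate would make the alcohol far more nucleophilic as the proton shifted. In the gas phase the reactants should be a tightly bound ion pair, held by electrostatic attraction. The forecaster judged that part of that stabilization would be given up as charge was neutralized. The same neutralization should also drive the reaction forward. The forecaster thought the barrier would depend on the balance of these two effects.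

For the transition state, the forecaster expected proton transfer to O1 to run ahead, so that an alkoxide-like O5 would be strongly bonded to C2. C2 should be pyramidalized, and the bond from C2 to N6 should be stretched. The forecaster concluded that a good leaving group and a strong nucleophile would give a fairly central, tetrahedral-like structure. The forecaster inferred lengths for the forming O5-C2 bond and the breaking C2-N6 bond from that structure.

Now the calculation. The drawing shows an acyl transfer from an acyl pyridinium ion to an alcohol, with a carboxylate taking the proton. OrbMol v2 (a neural network potential) produced both energies and geometries. The potential was built to copy ωB97M-V/def2-TZVPD. A small network taught on like steps at the potential's target DFT level corrected the electronic energies. The convention for everything below: counting starts at the minimum at the start of the path, with gas-phase electronic energy; in that minimum the molecules form a single complex.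

How high is the step? It has an 8.0 kcal/mol barrier. The blind guess of 12.5 kcal/mol for the barrier was 4.5 kcal/mol too high. For the overall step there is a reaction energy of -17.1 kcal/mol between the two end minima, the products lying together as one complex. The barrier is counted from a single conformer and arrangement of the partners, and a lower one is not ruled out.

Now the atoms themselves. C2 carries a methyl group and a carbonyl oxygen, and N6 is the ring nitrogen of the acetyl dimethylaminopyridinium. O5 is the hydroxyl oxygen of the substrate, and O1 is an oxygen of the isobutyrate.

The attacking oxygen comes up for review here. Computed values are an O5-C2 distance of 1.37 Å at the product end of the path and an O5-C2 distance of 1.95 Å at the saddle. The guess of 1.70 Å for O5-C2 ended up 0.25 Å too short.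

Next comes H5. The O5-H5 bond breaks and the H5-O1 bond forms. On the donating oxygen, the optimised structures have O5-H5 of length 1.00 Å at the reactant end of the path and an O5-H5 distance of 1.27 Å in the transition structure. On the receiving oxygen, the figures are an H5-O1 distance of 1.15 Å at the saddle and an H5-O1 distance of 0.98 Å at the end of the path.

A note on the measure for bonds: the bond orders are of Wiberg's kind, by GFN2-xTB. For the proton there is an O5-H5 bond order of 0.34 at the saddle point beside an H5-O1 bond order of 0.50. Around C2 there is an O5-C2 bond order of 0.34 beside a C2-N6 bond order of 0.82.

The leaving nitrogen remains. Here the computed structures show C2-N6 at 1.46 Å at the start of the path and a C2-N6 distance of 1.53 Å at the saddle point. The guess of 1.85 Å for C2-N6 turned out 0.32 Å too long. Zero-point energy is left out of the electronic energies, and a hydrogen moves in this step. At the end of this path the pyridine has left the carbon; a shallow tetrahedral adduct on the way is not ruled out at the reference level.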